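Notes to self, starting at the reactant end with every bond still as drawn. The two partners are `NC1(N)[CH2:6][CH:1]1[OH:2]` and `[CH2:4]=[CH2:9]`, and the product is `NC(N)([CH2:6][CH2:9][CH3:4])[CH:1]=[O:2]`. The first partner is a three-membered carbon ring. One ring carbon carries two amino groups, C6 is the methylene of the ring, and C1 carries the hydroxyl group made of O2 and H2. The second partner is ethene, C4 and C9.

Bookkeeping from the drawings. C4-H2 forms and C6-C9 forms. O2-H2 breaks and C6-C1 breaks, and with that the small ring opens. C1-O2 rises to a double bond and C9-C4 drops to a single bond. The hydroxyl hydrogen ends up on one end of ethene, the ring methylene ends up on the other end, and C1 is left as an aldehyde carbon. Going round the reacting atoms gives C1, O2, H2, C4, C9, C6 and back to C1, a ring of six atoms at the transition state.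

Questions to carry along the path. Where in the stretch of bond changes does the transition state lie? How far has each of the four bonds come there? Do the two breaking bonds go together or one after the other? How high is the barrier? Where do the atoms stand at the product end?

Conventions, said once. For anything about bonding, the bond orders are of Wiberg's kind, in the IAO basis and the charges are IAO charges. For energies, barriers are counted from the complex of the two partners; unless something else is named they are given in electronic energy, in the gas phase, at B3LYP-D3(BJ)/def2-SVP.

Now the top of the path. As for its place, the transition state comes at 35% of the stretch of the path in which the bonds change. What to look at is H2, sitting between O2 and C4, and C6, sitting between C1 and C9. In the calculation, at 35% of the stretch of the path in which the bonds change the electronic energy at B3LYP-D3(BJ)/def2-SVP in the gas phase is 39.4 kcal/mol above the complex of the two partners, with C4-H2 at 1.30 Å (bond order 0.50), C6-C9 at 2.34 Å (0.36), O2-H2 at 1.30 Å (0.37), C6-C1 at 1.84 Å (0.54). On the hydrogen transfer, O2-H2 and C4-H2 are about equally far along at the transition state. For the two forming bonds, at the transition state, C6-C9 is less advanced than C4-H2. As for the overall placement, judged by how far the bond changes have come, the transition state is central.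

How high is the barrier, then? The climb comes out as a barrier in electronic energy above the complex of the two partners at B3LYP-D3(BJ)/def2-SVP in the gas phase that comes to 39.4 kcal/mol. The same geometries give a barrier in electronic energy above the complex of the two partners at ωB97M-V/def2-TZVP//B3LYP-D3(BJ)/def2-SVP in the gas phase that comes to 46.6 kcal/mol.

Next question, the two bonds that break. One is the bond of the hydroxyl group and the other is a ring bond. The computed path says that along the path O2-H2 and C6-C1 change together. On the overall shape, the path runs in one stage.

Then the product end. Things to check there are whether the former H2 now belongs to C4, what distance still separates C6 and C9, and what remains between C6 and C1 and between O2 and H2. Near the end of the stretch, at 99% of the stretch of the path in which the bonds change the electronic energy at B3LYP-D3(BJ)/def2-SVP in the gas phase is 6.6 kcal/mol below the complex of the two partners, with C4-H2 at 1.10 Å (bond order 0.92), C6-C9 at 1.78 Å (0.95), O2-H2 at 1.89 Å (0.03), C6-C1 at 2.22 Å (0.07).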